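`Clc1ccc(/[CH:9]=[CH:8]/[CH2:2][SiH3:7])cc1`

Si7-C9 has to be made and Si7-C2 has to be broken in this reaction, drawn with its atom labels: `Clc1ccc(/[CH:9]=[CH:8]/[CH2:2][SiH3:7])cc1>>Clc1ccc([C@@H:9]([SiH3:7])[CH:8]=[CH2:2])cc1`. As drawn, from left to right, this step is a 1,3-silyl shift of an allylsilane.

On the left stands an allylsilane: a three-carbon chain on a benzene ring, with a chlorine on the ring carbon para to the chain. The chain starts at C9, which holds one hydrogen and is double-bonded to C8, and that double bond is drawn trans. C8 also holds one hydrogen and is singly bonded to C2. C2 is a methylene carbon carrying the silyl group, whose silicon, Si7, bears three hydrogens.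

On the right stands an isomer with the silyl group at the ring end of the chain. Si7 passes from C2 to C9. C8-C9 drops to a single bond and C2-C8 rises to a double bond, and C2 becomes a terminal methylene end of a vinyl group. C9 now carries four different groups: its hydrogen, the silyl group, the ring and that vinyl group. This makes C9 a stereocentre, drawn with one defined configuration, whereas the left-hand molecule has none.

By reaction energy is meant the difference between the reactant and the product, each at its lowest located minimum; one set of geometries, optimised at B3LYP-D3(BJ)/def2-SVP, serves both levels; electronic energies in the gas phase are used throughout. From B3LYP/def2-SVP to B3LYP-D3(BJ)/def2-SVP this step's reaction energy goes from 9.2 kcal/mol to 6.3 kcal/mol: the reaction energy shifts by -2.9 kcal/mol. Over 227 counted steps of this class, the median shift is -2.0 kcal/mol, with eight of ten between -2.8 kcal/mol and -0.7 kcal/mol; this step, one of those counted, lies under that span. On a further step of the class, take 2.0 kcal/mol off the value at B3LYP/def2-SVP, and the result estimates that step's reaction energy at B3LYP-D3(BJ)/def2-SVP, give or take 1.3 kcal/mol, as far as that span reaches from the median; what the margin covers is the shift's spread among the counted steps, not the error of either level. For this step the rule yields 9.2 kcal/mol less 2.0 kcal/mol, that is 7.2 kcal/mol; at B3LYP-D3(BJ)/def2-SVP the calculation gives 6.3 kcal/mol, a gap of 0.9 kcal/mol, inside the margin; since the margin is the span's longer side, a step beyond the end nearer the median can still lie inside it.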